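A: Start with the bonds. In `C[CH:5]1[O:6]CC[O:4]1` the bond C5-H5 breaks and the bond C5-O4 breaks, while O4-H5 forms. The whole step is `C[CH:5]1[O:6]CC[O:4]1>>C[C-:5]=[O+:6]CC[OH:4]`.

B: So H5 leaves C5 and ends up on O4, the very oxygen that C5 lets go. What becomes of the ring of the reactant?

A: It opens. C5 keeps its methyl group and O6, and O4 ends as a hydroxyl group at the end of a chain of two methylene groups. As drawn, C5 carries a negative formal charge in the product and O6 a positive one, and C5-O6 rises to a double bond.

B: Which atoms take part at the saddle point?

A: C5, H5 and O4. At the saddle point the reacting atoms form a ring of three atoms.

B: Where do the geometries come from?

A: The saddle point and the minima on both sides were optimised at B3LYP-D3(BJ)/def2-SVP in the gas phase. The other levels are single points on those structures.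

B: Then the open questions are these. How high is the barrier at the level of the geometries? What do the other levels give for the same saddle point? How much does the dispersion term matter, and how much does the change of functional and basis set matter?

A: A convention comes before any energy: unless something else is named, an energy here is an electronic energy at B3LYP-D3(BJ)/def2-SVP in the gas phase, and a barrier is counted from the minimum at the reactant end of the path.

B: Agreed. Now the barrier, level by level.

A: The calculation gives it for all three: with the saddle point and the minima on both sides kept as optimised at B3LYP-D3(BJ)/def2-SVP, the barrier in electronic energy above the minimum at the reactant end of the path in the gas phase comes to 79.2 kcal/mol at B3LYP/def2-SVP, 83.9 kcal/mol at M06-2X/def2-TZVP and 78.4 kcal/mol at B3LYP-D3(BJ)/def2-SVP.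

B: And the reaction energy, from one end of the path to the other?

A: For the geometries' own level the calculation gives a reaction energy of 64.3 kcal/mol in electronic energy between the minima at the two ends of the path at B3LYP-D3(BJ)/def2-SVP in the gas phase. With the dispersion term left out it gives a reaction energy of 64.7 kcal/mol in electronic energy between the minima at the two ends of the path at B3LYP/def2-SVP//B3LYP-D3(BJ)/def2-SVP in the gas phase. The other functional yields a reaction energy of 64.1 kcal/mol in electronic energy between the minima at the two ends of the path at M06-2X/def2-TZVP//B3LYP-D3(BJ)/def2-SVP in the gas phase.

B: Back to the barrier, then. What does the dispersion term do to it?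

A: According to the calculation, at B3LYP-D3(BJ)/def2-SVP, in electronic energy, the D3(BJ) dispersion term moves the barrier, counted from the minimum at the reactant end of the path, by 0.8 kcal/mol, which counts as about the same.

B: And the step to the other functional with its own basis set?

A: Here the calculation finds that going from B3LYP-D3(BJ)/def2-SVP to M06-2X/def2-TZVP//B3LYP-D3(BJ)/def2-SVP, in electronic energy in the gas phase, raises the barrier, counted from the minimum at the reactant end of the path, by 5.5 kcal/mol.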